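`CC(=O)Oc1ccc([C:1]#[N+:2][S-:9])cc1.Cl[C:4]#[CH:5]`

Two bonds have to be made, C1-C4 and S9-C5, in the reaction as drawn: `CC(=O)Oc1ccc([C:1]#[N+:2][S-:9])cc1.Cl[C:4]#[CH:5]>>CC(=O)Oc1ccc(-[c:1]2[n:2][s:9][cH:5][c:4]2Cl)cc1`. As drawn, from left to right, this step is a 1,3-dipolar cycloaddition of a nitrile sulfide to an alkyne. The left side holds two molecules. One is the nitrile sulfide `CC(=O)Oc1ccc([C:1]#[N+:2][S-:9])cc1`, whose reacting part is a chain of three atoms, C1, N2 and S9, with a formal positive charge on N2 and a formal negative charge on S9. C1 carries a benzene ring, and the ring position opposite C1 bears an acetate ester group attached through its oxygen. The other molecule is chloroethyne, `[CH:5]#[C:4]Cl`, whose two carbons are C4 and C5; C4 carries the chlorine atom and C5 the hydrogen atom. The right side holds one molecule, `CC(=O)Oc1ccc(-[c:1]2[n:2][s:9][cH:5][c:4]2Cl)cc1`, an isothiazole with a five-membered ring and an aryl substituent. The new bond C1-C4 joins the carbon bearing the aryl ring to the carbon bearing chlorine. The new bond S9-C5 joins the sulfur atom to the carbon bearing hydrogen. Nothing is drawn as broken outright: C1-N2 is a triple bond on the left and a ring bond on the right, and C4-C5 likewise passes from a triple bond to a ring bond. The formal charges of N2 and S9 are gone on the right. Every atom of the two molecules on the left reappears in the one molecule on the right. The geometries, the harmonic frequencies and the energies all come from one level, B3LYP-D3(BJ)/def2-SVP in the gas phase; in this class two molecules become one; a reaction energy here is the product side's energy less the reactant side's, taken between the separate, relaxed molecules of the two sides. This step's reaction energy is -83.5 kcal/mol in electronic energy and -79.8 kcal/mol with zero-point energy: a correction of +3.7 kcal/mol. Joining two molecules into one turns part of their free motion into vibrations; each vibration holds zero-point energy even at absolute zero, and the product side carries more of that energy. Over all 22,029 computed steps in which two molecules become one, whatever their class, none larger than 28 non-hydrogen atoms, the median correction is +4.5 kcal/mol, four in five from +3.4 kcal/mol to +5.6 kcal/mol; for a step whose class is not counted, that gives: electronic reaction energy plus 4.5 kcal/mol, margin 1.1 kcal/mol. That count is mostly of cycloadditions, though, and a whole class of any kind can lie outside its margin. Among 396 counted steps of this class the median correction is +4.1 kcal/mol; +3.6 kcal/mol to +4.8 kcal/mol holds four in five; the step told here stands inside that range. The finer rule puts the reaction energy with zero-point energy of a further step of the class at its electronic reaction energy plus 4.1 kcal/mol, margin 0.7 kcal/mol, as far as that range reaches from the median; the margins told here describe the correction's spread, not the reaction energy's accuracy. Worked on this step, the rule by the count of molecules gives -79.0 kcal/mol; computed: -79.8 kcal/mol; 0.8 kcal/mol apart, inside the count's margin of 1.1 kcal/mol. With the class's median instead, -83.5 kcal/mol plus 4.1 kcal/mol makes -79.4 kcal/mol, 0.4 kcal/mol away from the computed -79.8 kcal/mol, inside the class's margin of 0.7 kcal/mol; on this step the class's rule is the closer of the two.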